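`C1CC1[N+:3](=[CH2:1])[O-:8].CC(=O)[C:5]#[CH:6]`

Which bonds have to be made? C1-C5 forms and O8-C6 forms, and with these two new bonds the two molecules `C1CC1[N+:3](=[CH2:1])[O-:8]` and `CC(=O)[C:5]#[CH:6]` become `CC(=O)[C:5]1=[CH:6][O:8][N:3](C2CC2)[CH2:1]1`. As drawn, C1-N3 drops to a single bond and C5-C6 drops to a double bond. C1 is a methylene carbon, N3 carries the cyclopropyl group and the formal positive charge, and O8 carries the formal negative charge. C5 is the alkyne carbon that bears the acetyl group, and C6 is the alkyne carbon with a hydrogen. At the saddle point the reacting atoms form a ring of five atoms.

What must be known before any energy is quoted? The convention comes ahead of the numbers: the level is B3LYP-D3(BJ)/def2-SVP in the gas phase and the energies are given in electronic energy, unless something else is named; a barrier is counted from the separated molecules. The saddle point and the minima on both sides were optimised at that level, and every other level is a single point on those structures.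

A sceptic now asks how far the barrier of this step depends on the level named beside it. What does a change of basis set alone do to it? What does a change of the other part of the name do, and what happens with both changed?

Take the geometry's own method with the other basis set: going from B3LYP-D3(BJ)/def2-SVP to B3LYP-D3(BJ)/def2-TZVP//B3LYP-D3(BJ)/def2-SVP, in electronic energy in the gas phase, raises the barrier, counted from the separated molecules, by 4.2 kcal/mol. Keep the geometry's basis set and exchange the method: going from B3LYP-D3(BJ)/def2-SVP to ωB97X-D/def2-SVP//B3LYP-D3(BJ)/def2-SVP, in electronic energy in the gas phase, raises the barrier, counted from the separated molecules, by 2.3 kcal/mol. With that second method and another basis set, going from B3LYP-D3(BJ)/def2-SVP to ωB97X-D/6-311+G(d,p)//B3LYP-D3(BJ)/def2-SVP, in electronic energy in the gas phase, raises the barrier, counted from the separated molecules, by 5.5 kcal/mol. For the remaining level, going from B3LYP-D3(BJ)/def2-SVP to ωB97M-V/def2-TZVP//B3LYP-D3(BJ)/def2-SVP, in electronic energy in the gas phase, raises the barrier, counted from the separated molecules, by 5.1 kcal/mol.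

How high, then, is the barrier itself under each name? The starting value is a barrier of 4.2 kcal/mol in electronic energy above the separated molecules at B3LYP-D3(BJ)/def2-SVP in the gas phase. Next in the same order stands a barrier of 8.5 kcal/mol in electronic energy above the separated molecules at B3LYP-D3(BJ)/def2-TZVP//B3LYP-D3(BJ)/def2-SVP in the gas phase. The single point after that yields a barrier of 6.5 kcal/mol in electronic energy above the separated molecules at ωB97X-D/def2-SVP//B3LYP-D3(BJ)/def2-SVP in the gas phase. Then comes a barrier of 9.8 kcal/mol in electronic energy above the separated molecules at ωB97X-D/6-311+G(d,p)//B3LYP-D3(BJ)/def2-SVP in the gas phase. The list of barriers closes with a barrier of 9.3 kcal/mol in electronic energy above the separated molecules at ωB97M-V/def2-TZVP//B3LYP-D3(BJ)/def2-SVP in the gas phase.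

And what separates the two sides of the step? The optimisation level itself has a -58.6 kcal/mol reaction energy in electronic energy between the separate, relaxed molecules of the two sides at B3LYP-D3(BJ)/def2-SVP in the gas phase. Its partner with the other basis set has a -52.1 kcal/mol reaction energy in electronic energy between the separate, relaxed molecules of the two sides at B3LYP-D3(BJ)/def2-TZVP//B3LYP-D3(BJ)/def2-SVP in the gas phase. The third level in the order yields a -63.4 kcal/mol reaction energy in electronic energy between the separate, relaxed molecules of the two sides at ωB97X-D/def2-SVP//B3LYP-D3(BJ)/def2-SVP in the gas phase. The fourth comes out with a -57.5 kcal/mol reaction energy in electronic energy between the separate, relaxed molecules of the two sides at ωB97X-D/6-311+G(d,p)//B3LYP-D3(BJ)/def2-SVP in the gas phase. The fifth has a -58.3 kcal/mol reaction energy in electronic energy between the separate, relaxed molecules of the two sides at ωB97M-V/def2-TZVP//B3LYP-D3(BJ)/def2-SVP in the gas phase.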